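Notes to self on this one. What the forecaster had: the structures, the bonds that change, the level, the medium and the question. What it lacked: every number of the calculation.

The step: `COC(=O)C[N+:3](=[CH2:2])[O-:6].CO[C:4](C)=[CH2:1]>>COC(=O)C[N:3]1[CH2:2][C@@:4](C)(OC)[CH2:1][O:6]1`.

The step drawn here, read from left to right, is a 1,3-dipolar cycloaddition of a nitrone to an alkene.

Partner A is `[CH2:2]=[N+:3]([O-:6])CC(=O)OC`, which bears C2, N3 and O6, and partner B is `[CH2:1]=[C:4](C)OC`, which bears C1 and C4.

Reading the drawing: in partner A, N3 carries the positive formal charge, O6 the negative one, and the ester group hangs on a methylene attached to N3. C2 is a bare methylene end. In partner B, C4 bears a methyl and a methoxy group, and C1 is the terminal methylene. C2-C4 and O6-C1 form, while C2-N3 and C4-C1 each drop to a single bond, so a five-membered ring closes through N3, C2, C4, C1 and O6. On the right, both formal charges are gone. N3 is a ring nitrogen bonded to C2, O6 and the ester-bearing methylene, and C4 has four neighbours: C2, C1, the methyl carbon and the methoxy oxygen.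

From here, the forecaster's line of thought. The forecaster judged the joining of C2 to C4 and of O6 to C1 to be the electronically mismatched pairing. It reasoned that the methoxy group would make C1 nucleophilic and C4 electrophilic. It expected the nucleophilic oxygen to meet the nucleophilic end of the alkene, and it expected the electrophilic nitrone carbon to meet a carbon with positive character. The forecaster argued that a fully substituted carbon forming at C4 should keep C2-C4 the longer contact and O6-C1 the shorter one. The forecaster reasoned that the poor match and the new quaternary centre should push the barrier up. It thought the unsubstituted C2 should leave the dipole intrinsically reactive and hold the barrier back. It expected a strongly exothermic step with a barrier of that kind to have an early transition state.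

On to the calculation.

The path has a single stage.

The transition state on this path is exo, and its reacting atoms form a ring of five atoms. Endo and exo go by the alkene's methyl group here, and not by its ether group. Here the calculation has a C2-C4 distance of 2.10 Å at the transition state.

The forecast of 2.30 Å for C2-C4 was 0.20 Å too long.

The other contact stands at an O6-C1 distance of 2.14 Å.

The forecast of 2.10 Å for O6-C1 was 0.04 Å too short, which counts as a hit.

For scale, the calculation also has a C2-C4 distance of 1.55 Å at the product end of the path and an O6-C1 distance of 1.43 Å.

Next, how far the bonding has come. The bond orders are of Wiberg's kind, in the IAO basis and the charges are IAO charges, at B3LYP-D3(BJ)/def2-SVP.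

The saddle point has C2-C4 with a bond order of 0.42 at the transition state and O6-C1 with a bond order of 0.36. Among the bonds of the two partners, the same point has C2-N3 with a bond order of 1.34, C4-C1 with a bond order of 1.45 and N3-O6 with a bond order of 1.21.

In terms of progress, C2-C4 has made 44% of its change in bond order, and O6-C1 has made 38% of its change in bond order. Over the pair, the two forming bonds have made 41% of their change in bond order on average. The computed structure also has a synchronicity of 0.92 at the transition state.

The blind forecast that the transition state would be early does not hold: the saddle point is central.

Energies now. Unless something else is named, barriers are counted from the separated molecules and given in enthalpy, in the gas phase, at ωB97M-V/def2-TZVP//B3LYP-D3(BJ)/def2-SVP.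

For the frontier orbitals, the gap from the HOMO of partner B to the LUMO of partner A at B3LYP-D3(BJ)/def2-SVP, 5.2 eV, is smaller than the gap from the HOMO of partner A to the LUMO of partner B at B3LYP-D3(BJ)/def2-SVP, 7.4 eV.

On the cost of reshaping the partners, the electronic distortion energy of partner A at B3LYP-D3(BJ)/def2-SVP in the gas phase, 19.6 kcal/mol, is larger than that of partner B, 16.4 kcal/mol. Against that stands an electronic interaction energy of -20.9 kcal/mol between the two distorted partners at the transition state at B3LYP-D3(BJ)/def2-SVP in the gas phase.

The 19.6 kcal/mol of electronic energy to distort partner A, the 16.4 kcal/mol of electronic energy to distort partner B and the electronic interaction energy of -20.9 kcal/mol between them add up to the barrier of 15.1 kcal/mol in electronic energy above the separated molecules at B3LYP-D3(BJ)/def2-SVP in the gas phase.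

The step as a whole comes with a reaction energy that comes to -26.9 kcal/mol in enthalpy between the separate, relaxed molecules of the two sides at ωB97M-V/def2-TZVP//B3LYP-D3(BJ)/def2-SVP in the gas phase.

Last comes a barrier that comes to 22.6 kcal/mol in enthalpy above the separated molecules at ωB97M-V/def2-TZVP//B3LYP-D3(BJ)/def2-SVP in the gas phase.

The blind forecast of 13.0 kcal/mol for the barrier in enthalpy above the separated molecules at ωB97M-V/def2-TZVP//B3LYP-D3(BJ)/def2-SVP in the gas phase was 9.6 kcal/mol too low.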